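Two bonds have to be settled in `CO[C:4]([CH2:9][C@H:5](c1ccccc1)[CH:7]=[CH2:1])=[CH2:3]>>CO[C:4](=[CH2:9])[CH2:3][CH2:1]/[CH:7]=[CH:5]/c1ccccc1`: C1-C3 has to be made and C5-C9 has to be broken. The step drawn here, read from left to right, is a Cope rearrangement. The reactant is an open carbon chain with a phenyl ring and a methoxy group on it, and its six reacting atoms run in the order C3, C4, C9, C5, C7, C1. Both ends of that run are methylene groups, each in a double bond: C3 to C4 at one end, C1 to C7 at the other. C4 carries the methoxy group through oxygen, and that end of the molecule is an enol ether. C9 is a methylene group standing between C4 and C5. C5 is the one stereocentre, and it bears the phenyl ring, one hydrogen, C9 and C7. C7 bears one hydrogen and sits in the vinyl group. C5-C9 is the single bond in the middle of the run. Now the changes. C1-C3 forms between the two methylene ends. C5-C9 breaks. C4-C3 drops to a single bond, and C1-C7 drops to a single bond as well. C9-C4 rises to a double bond, and C7-C5 rises to a double bond. At the saddle point the six reacting atoms form a ring, a chair. What is new in `[CH2:9]=[C:4]([CH2:3][CH2:1]/[CH:7]=[CH:5]/c1ccccc1)OC` is the link of two methylene groups, C3 and C1, a methylene end on the methoxy-bearing C4 at C9, and a double bond drawn trans whose C5 bears the phenyl ring and one hydrogen, with the stereocentre gone. Electronic energies in the gas phase, barriers from the reactant at its lowest located minimum; both levels on geometries from B3LYP-D3(BJ)/def2-SVP. 37.3 kcal/mol at M06-2X/def2-TZVP, 39.6 kcal/mol at ωB97M-V/def2-TZVP: this step's barrier moves by +2.3 kcal/mol between the two. That move has a median of +2.2 kcal/mol in its class (506 steps computed alike) and runs from +1.8 kcal/mol to +2.8 kcal/mol in eight of ten: this step lies inside that span. What to allow for on a next step of this class computed alike: 0.6 kcal/mol around the barrier at M06-2X/def2-TZVP with the class's median added, as in eight of ten or more of these steps. Tried on this step: 39.5 kcal/mol expected, 39.6 kcal/mol found at ωB97M-V/def2-TZVP: off by 0.1 kcal/mol, inside the allowance.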